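`CC(C)(C1CCCC1)[c:4]1[n:7][s:5][c:1](=O)[o:8]1`

Which of C4-O8, S5-C1, C4-N7 and C1-O8 have to be broken, and which have to be made, in `CC(C)(C1CCCC1)[c:4]1[n:7][s:5][c:1](=O)[o:8]1>>CC(C)(C1CCCC1)[C:4]#[N+:7][S-:5].O=[C:1]=[O:8]`? The step drawn here, read from left to right, is a loss of carbon dioxide from a 1,3,4-oxathiazol-2-one to a nitrile sulfide.

What stands on the left? One molecule, a five-membered ring of C4, N7, S5, C1 and O8, with C1 between S5 and O8, and C4 between N7 and O8.

What stands on the right? Two molecules. The nitrile sulfide `CC(C)([C:4]#[N+:7][S-:5])C1CCCC1` is an open chain in which C4 is triply bonded to N7, N7 holds a formal positive charge, and S5, bound to N7 alone, holds a formal negative charge. Carbon dioxide `O=[C:1]=[O:8]` is C1 doubly bonded to O8 and to the carbonyl oxygen.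

Which bonds are gone, and which are new? C4-O8 breaks and S5-C1 breaks, and the ring opens at both. No bond joins two atoms that were apart in the ring. C1-O8 rises to a double bond, and C4-N7 is drawn as a triple bond on the product side.

What sits at the reacting atoms? N7, S5 and O8 carry no substituent. C1 carries the carbonyl oxygen, and C4 carries a carbon that bears two methyl groups and a cyclopentyl ring.

One set of geometries, optimised at B3LYP-D3(BJ)/def2-SVP, serves both levels; all energies are electronic energies in the gas phase; by reaction energy is meant the difference between the separate, relaxed molecules of the two sides.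

From M06-2X/def2-TZVP to ωB97M-V/def2-TZVP this step's reaction energy goes from 15.3 kcal/mol to 19.7 kcal/mol; that is a shift of +4.4 kcal/mol.

Within the class, over 261 counted steps, the shift has its median at +4.7 kcal/mol; +4.4 kcal/mol to +5.0 kcal/mol holds eight of ten; this step, one of those counted, lies at the lower end of that span.

Given a further step of the class, the class's rule gives that step's reaction energy at ωB97M-V/def2-TZVP as the one at M06-2X/def2-TZVP plus 4.7 kcal/mol, give or take 0.3 kcal/mol, as far as that span reaches from the median; such a margin covers the move from one level to the other and says nothing of the error left at the second.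

For this step the rule yields 15.3 kcal/mol plus 4.7 kcal/mol, that is 20.0 kcal/mol; at ωB97M-V/def2-TZVP the calculation gives 19.7 kcal/mol; the difference, 0.3 kcal/mol, is inside the margin.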